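Start with the ring of five atoms in which the bonds change, and take it from the reaction as drawn: `N#CC[C:3](CC#N)=[S+:6][O-:1].C[C:5]#[C:2]C(F)(F)F>>C[C:5]1=[C:2](C(F)(F)F)[O:1][S:6][C:3]1(CC#N)CC#N`. C3, S6 and O1 come from the left-hand molecule, C2 and C5 from its partner. C2 carries the trifluoromethyl group, C5 the methyl group, and C3 holds two cyanomethyl arms. Two bonds form, C3-C5 and O1-C2. C3-S6 drops to a single bond. C5-C2, a triple bond as drawn, stands as a double bond in the product. The step drawn here, read from left to right, is a 1,3-dipolar cycloaddition of a sulfine (a thiocarbonyl oxide) to an alkyne.

How high is the barrier of this step? And what do you mean by "the barrier": which kind of energy, counted from which zero? Fix a convention: barriers are counted from the separated molecules; unless something else is named they are given in electronic energy, in the gas phase, at ωB97M-V/def2-TZVP//B3LYP-D3(BJ)/def2-SVP. The calculation then gives a 23.4 kcal/mol barrier in electronic energy above the separated molecules at ωB97M-V/def2-TZVP//B3LYP-D3(BJ)/def2-SVP in the gas phase.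

Now walk through the kinds of energy. Take in the zero-point energy and you have a 24.3 kcal/mol barrier in electronic energy with zero-point energy above the separated molecules at ωB97M-V/def2-TZVP//B3LYP-D3(BJ)/def2-SVP in the gas phase. With enthalpy the saddle point stands at a 23.8 kcal/mol barrier in enthalpy above the separated molecules at ωB97M-V/def2-TZVP//B3LYP-D3(BJ)/def2-SVP in the gas phase. Free energy comes next, where you meet a 37.8 kcal/mol barrier in free energy (harmonic, 1 atm) above the separated molecules at ωB97M-V/def2-TZVP//B3LYP-D3(BJ)/def2-SVP in the gas phase. Treat the low modes after Grimme and you have a 38.4 kcal/mol barrier in free energy (low modes after Grimme, 1 atm) above the separated molecules at ωB97M-V/def2-TZVP//B3LYP-D3(BJ)/def2-SVP in the gas phase.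

What about the standard state? A standard state is the reference at which each species is taken to stand when a free energy is quoted, and for dissolved species that reference is a fixed concentration. Quoted at that reference, the harmonic treatment gives a 35.9 kcal/mol barrier in free energy (harmonic, 1 M) above the separated molecules at ωB97M-V/def2-TZVP//B3LYP-D3(BJ)/def2-SVP in the gas phase. The low modes after Grimme give a 36.5 kcal/mol barrier in free energy (low modes after Grimme, 1 M) above the separated molecules at ωB97M-V/def2-TZVP//B3LYP-D3(BJ)/def2-SVP in the gas phase. And the step from bare electronic energy to that last kind, at the level of the geometries? Going from electronic energy to free energy (low modes after Grimme, 1 M) at B3LYP-D3(BJ)/def2-SVP in the gas phase raises the barrier, counted from the separated molecules, by 13.1 kcal/mol.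

From where do you count? The calculation also has a 28.9 kcal/mol barrier in electronic energy above the complex of the two partners at ωB97M-V/def2-TZVP//B3LYP-D3(BJ)/def2-SVP in the gas phase. For free energy with Grimme's low modes, you meet a 30.6 kcal/mol barrier in free energy (low modes after Grimme, 1 M) above the complex of the two partners at ωB97M-V/def2-TZVP//B3LYP-D3(BJ)/def2-SVP in the gas phase.

How far apart do the two zeros lie at the level of the geometries? Counted from the complex of the two partners the barrier in electronic energy at B3LYP-D3(BJ)/def2-SVP in the gas phase is 8.4 kcal/mol higher than counted from the separated molecules. The depth of the complex is no sharp number here: in a double-zeta basis close partners borrow each other's basis functions, and that lowers both the complex and the transition state by a few kcal/mol against the separated molecules.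

Where does the step lead? The path has a reaction energy in electronic energy between the minima at the two ends of the path at B3LYP-D3(BJ)/def2-SVP in the gas phase that comes to -52.3 kcal/mol. It also has a reaction energy in electronic energy between the minima at the two ends of the path at ωB97M-V/def2-TZVP//B3LYP-D3(BJ)/def2-SVP in the gas phase that comes to -44.8 kcal/mol.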